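Which bonds have to be made and broken in `O=C(C(F)(F)F)[C:7]1=[CH:3][CH:2]=[CH:8][CH2:4][S:9]1>>O=C(C(F)(F)F)[C:7](/[CH:3]=[CH:2]\[CH:8]=[CH2:4])=[S:9]`? S9-C4 breaks, and no new link forms between atoms that were apart. The rest is a shift of bond types along the chain. S9-C7 rises to a double bond, and so do C4-C8 and C2-C3. C3-C7 drops to a single bond, and so does C8-C2. The step drawn here, read from left to right, is a six-electron ring opening of a 2H-thiopyran, in which the bond from sulfur to the saturated ring carbon breaks, to an open-chain thiocarbonyl compound with a cis middle double bond.

A sceptic wants three things settled before accepting any talk of "the barrier". How high is the saddle point between these two structures? Does the answer change with the kind of energy quoted? From which minimum is the height to be counted?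

A number needs its terms stated, and here they are these: here the level is ωB97M-V/def2-TZVP//B3LYP-D3(BJ)/def2-SVP in the gas phase, energies are told in electronic energy and a barrier is measured from the reactant at its lowest located minimum, save where something else is named. On those terms the calculation arrives at a barrier of 34.6 kcal/mol at ωB97M-V/def2-TZVP//B3LYP-D3(BJ)/def2-SVP in the gas phase, in electronic energy, above the reactant at its lowest located minimum.

That figure describes molecules with motionless nuclei, so the next thing to ask about is vibration. Once zero-point energy is included, the step has a barrier of 33.1 kcal/mol at ωB97M-V/def2-TZVP//B3LYP-D3(BJ)/def2-SVP in the gas phase, in electronic energy with zero-point energy, above the reactant at its lowest located minimum. How large is that correction on its own? At B3LYP-D3(BJ)/def2-SVP in the gas phase, electronic energy with zero-point energy in place of electronic energy lowers the barrier, counted from the reactant at its lowest located minimum, by 1.5 kcal/mol.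

What is the picture in enthalpy? Here the saddle point stands at a barrier of 33.2 kcal/mol at ωB97M-V/def2-TZVP//B3LYP-D3(BJ)/def2-SVP in the gas phase, in enthalpy, above the reactant at its lowest located minimum. Again the correction can be examined separately: at B3LYP-D3(BJ)/def2-SVP in the gas phase, enthalpy in place of electronic energy lowers the barrier, counted from the reactant at its lowest located minimum, by 1.4 kcal/mol.

The free energy of activation is the difference in Gibbs free energy between the transition state and the reactant from which the count begins. Taken with harmonic vibrations, this quantity appears as a barrier of 32.8 kcal/mol at ωB97M-V/def2-TZVP//B3LYP-D3(BJ)/def2-SVP in the gas phase, in free energy (harmonic, 1 atm), above the reactant at its lowest located minimum. The corresponding correction deserves the same scrutiny: at B3LYP-D3(BJ)/def2-SVP in the gas phase, free energy (harmonic, 1 atm) in place of electronic energy lowers the barrier, counted from the reactant at its lowest located minimum, by 1.8 kcal/mol.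

Does the handling of the low modes matter? The Grimme treatment yields a barrier of 33.0 kcal/mol at ωB97M-V/def2-TZVP//B3LYP-D3(BJ)/def2-SVP in the gas phase, in free energy (low modes after Grimme, 1 atm), above the reactant at its lowest located minimum. Its correction can be inspected as well: at B3LYP-D3(BJ)/def2-SVP in the gas phase, free energy (low modes after Grimme, 1 atm) in place of electronic energy lowers the barrier, counted from the reactant at its lowest located minimum, by 1.6 kcal/mol.

One convention remains open, the standard state. The harmonic treatment, on the other standard state, yields a barrier of 32.8 kcal/mol at ωB97M-V/def2-TZVP//B3LYP-D3(BJ)/def2-SVP in the gas phase, in free energy (harmonic, 1 M), above the reactant at its lowest located minimum. The Grimme treatment, on that same standard state, yields a barrier of 33.0 kcal/mol at ωB97M-V/def2-TZVP//B3LYP-D3(BJ)/def2-SVP in the gas phase, in free energy (low modes after Grimme, 1 M), above the reactant at its lowest located minimum.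

Now the third question, the starting point of the count. So far every figure has been taken from the reactant at its lowest located minimum. The path, though, begins at a minimum of its own, and a careful reader asks what the height is from there. Counted from that end of the path, the step has a barrier of 33.3 kcal/mol at ωB97M-V/def2-TZVP//B3LYP-D3(BJ)/def2-SVP in the gas phase, in electronic energy, above the minimum at the reactant end of the path.

Where does the step lead, once the saddle point is passed?

The step has a 23.7 kcal/mol reaction energy at B3LYP-D3(BJ)/def2-SVP in the gas phase, in electronic energy, between the minima at the two ends of the path.

The step also has a 29.4 kcal/mol reaction energy at ωB97M-V/def2-TZVP//B3LYP-D3(BJ)/def2-SVP in the gas phase, in electronic energy, between the minima at the two ends of the path.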